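The groups on the reacting atoms can be read straight off the drawing: `CO[C:4](=O)[CH-:9][N+:7](C)(C)[CH2:2][C:5](OC(F)(F)F)=[CH2:8]>>CO[C:4](=O)[C@H:9]([CH2:8][C:5](OC(F)(F)F)=[CH2:2])[N:7](C)C`. The step drawn here, read from left to right, is a [2,3]-sigmatropic rearrangement of an allylic sulfonium or ammonium ylide.

The reactant, `[CH2:8]=[C:5]([CH2:2][N+:7](C)(C)[CH-:9][C:4](=O)OC)OC(F)(F)F`, is one molecule with two opposite formal charges on neighbouring atoms. C9 carries the negative charge: this carbon has one hydrogen and is bonded to N7 and to C4, the carbonyl carbon of a methyl ester. N7 carries the positive charge. It has two methyl groups and joins C9 to the methylene carbon C2. C2 is attached to C5, which bears a trifluoromethoxy group and a double bond to the terminal methylene carbon C8. The chain of reacting atoms therefore runs from C9 through N7, C2 and C5 to C8.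

One bond breaks and one forms. The C2-N7 bond breaks. The C8-C9 bond forms, a new carbon-carbon bond. C8-C5 drops to a single bond, and C5-C2 rises to a double bond.

The product, `[CH2:2]=[C:5]([CH2:8][C@@H:9]([C:4](=O)OC)[N:7](C)C)OC(F)(F)F`, is neutral. N7 is now the nitrogen of a dimethylamino group on C9. C9 bears four different groups: hydrogen, the ester group, the dimethylamino group and C8, with the configuration as drawn. C8 is a methylene carbon between C9 and C5, and C2 is the new terminal methylene carbon on C5.

One level throughout, B3LYP-D3(BJ)/def2-SVP, gas phase, geometries and harmonic frequencies included; in this class one molecule passes through the saddle point; each barrier is taken from the reactant at its lowest located minimum. The energy that vibrations keep at absolute zero, the zero-point energy, differs between starting point and saddle point: that difference is added to the electronic barrier. With zero-point energy the barrier of this step reads 8.2 kcal/mol, in electronic energy 9.6 kcal/mol: they differ by the correction, -1.4 kcal/mol. 67 of this class's steps give a median correction of -0.9 kcal/mol; their middle four fifths span -1.5 kcal/mol to -0.6 kcal/mol; the step told here lies inside that range. To estimate a further step of this class, take 0.9 kcal/mol off its electronic barrier and expect to be within 0.6 kcal/mol, as for at least four in five counted steps. The rule's answer for this step is 8.7 kcal/mol, the calculated barrier 8.2 kcal/mol; they part by 0.5 kcal/mol: inside the margin.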